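Faced with `C=[N:2][C:7](=C)C.N[CH:5]=[O:9]>>C=[N:2][CH:5](N)[O:9][C:7](=C)C`, the forecaster thought of a four-center exchange. What would that involve? The forecaster pictured N2 attacking the carbonyl carbon C5 and O9 swinging onto C7 to push out N2. It reasoned that such an exchange would get no help from favorable orbital overlap. The forecaster argued that the amino group would blunt the electrophilicity of the carbonyl. It judged that displacing nitrogen from a vinylic carbon with an oxygen nucleophile would be intrinsically difficult. The forecaster inferred its figure for the barrier from these obstacles. Which bond would run out in front? The forecaster expected N2-C5 to form at modest cost and to lead the event. C7-O9 should still be long at the saddle point. The forecaster concluded that the transition state would be central with one new bond far along and the other partly formed.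

So what does the calculation say? Begin by naming the players: partner A is `N[CH:5]=[O:9]`, which bears C5 and O9, and partner B is `C=[N:2][C:7](=C)C`, which bears N2 and C7. Now read the drawn structures with me. Two bonds form, N2-C5 and C7-O9. C7-N2 breaks, and C5-O9 drops to a single bond. In the drawn product, O9 bridges C5 and C7, and C5 keeps its amino group. The path runs in one stage. At the transition state the reacting atoms form a ring of four atoms.

How long are the bonds in that ring? Look at the nitrogen end of the new pair, where the optimised structure has N2-C5 measuring 1.50 Å at the transition state. The forecast of 1.70 Å for N2-C5 came out 0.20 Å too long. Move round to the oxygen end and you meet C7-O9 measuring 1.74 Å. The forecast of 2.00 Å for C7-O9 came out 0.26 Å too long. For the bond that breaks, you have C7-N2 measuring 1.41 Å at the reactant end of the path and C7-N2 measuring 1.69 Å at the transition state.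

The saddle point has a single imaginary frequency of 606i cm-1. What moves in that mode? N2-C5 makes up 3% of the stretching of the three forming and breaking bonds in the imaginary mode, C7-O9 makes up 58% of the stretching of the three forming and breaking bonds in the imaginary mode, and C7-N2 makes up 38% of the stretching of the three forming and breaking bonds in the imaginary mode.

How far has each bond come? For this question, by bond order is meant the Wiberg bond order in the IAO basis, by charge the IAO charge, at B3LYP-D3(BJ)/def2-SVP. N2-C5 has covered 88% of the way to its product bond order at the transition state. C7-O9 has covered 52% of the way to its product bond order. C7-N2 has covered 41% of the way to its product bond order. Taking the three as a group, the three forming and breaking bonds have made 61% of their change in bond order on average. The blind forecast that the transition state would be central does not hold: the saddle point is late. As for the sequence, along the path C7-O9 lags behind N2-C5, and along the path C7-N2 lags behind N2-C5.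

And the frontier orbitals? The gap from the HOMO of partner B to the LUMO of partner A at B3LYP-D3(BJ)/def2-SVP, 7.1 eV, is larger than the gap from the HOMO of partner A to the LUMO of partner B at B3LYP-D3(BJ)/def2-SVP, 6.1 eV.

Now to the energies: barriers are counted from the complex of the two partners; unless something else is named they are given in electronic energy, in the gas phase, at M06-2X/def2-TZVP//B3LYP-D3(BJ)/def2-SVP. What does it cost to bend the two partners into the geometry of the saddle point? The electronic distortion energy of partner A at B3LYP-D3(BJ)/def2-SVP in the gas phase, 43.5 kcal/mol, is smaller than that of partner B, 48.5 kcal/mol. Once bent, the partners offer an electronic interaction energy of -32.0 kcal/mol between the two distorted partners at the transition state at B3LYP-D3(BJ)/def2-SVP in the gas phase. For the step as a whole, the calculation has a reaction energy of 11.0 kcal/mol in electronic energy between the minima at the two ends of the path at M06-2X/def2-TZVP//B3LYP-D3(BJ)/def2-SVP in the gas phase. How high is the climb itself? In the calculation, keeping the structures of the saddle point and of the minima on both sides as B3LYP-D3(BJ)/def2-SVP gave them, the barrier in electronic energy above the complex of the two partners in the gas phase is 69.7 kcal/mol at B3LYP-D3(BJ)/def2-SVP, 66.5 kcal/mol at ωB97M-V/def2-TZVP and 67.0 kcal/mol at M06-2X/def2-TZVP. The blind forecast of 46.0 kcal/mol for the barrier in electronic energy above the complex of the two partners at M06-2X/def2-TZVP//B3LYP-D3(BJ)/def2-SVP in the gas phase came out 21.0 kcal/mol too low.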